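The nitro member: `C[C:2](=O)[O:7]/[CH:8]=[C:4](/[N+](=O)[O-])[C:6](C)=[O:1]>>C[C:2](=O)[O:1]/[C:6](C)=[C:4](/[N+](=O)[O-])[CH:8]=[O:7]`

The isobutyl member: `CC(C)C/[C:4](=[CH:8]/[O:7][C:2](C)=O)[C:6](C)=[O:1]>>CC(C)C/[C:4]([CH:8]=[O:7])=[C:6](\C)[O:1][C:2](C)=O`

Each of the two reactions drawn here, read from left to right, is a 1,5-shift of an acyl group between the two oxygens of an enol ester of a 1,3-dicarbonyl compound.

The two structures differ at one place: C4 carries a nitro group in the nitro member and an isobutyl group in the isobutyl member. Everything else is shared. Each reactant is an enol acetate: the acetyl carbon C2 is bonded to O7, O7 is joined to the vinyl carbon C8, which bears a hydrogen, and C8 is double-bonded to C4. C4 also holds a second acetyl group, the ketone carbon C6 with its carbonyl oxygen O1. In both members the O1-C2 bond forms and the O7-C2 bond breaks. The chain between those oxygens rearranges as drawn: C4-C8 drops to a single bond, C6-C4 rises to a double bond, O1-C6 drops to a single bond, and C8-O7 rises to a double bond. The changed group is bonded to C4, the middle atom of the chain O1, C6, C4, C8, O7, two bonds from each oxygen; C4 gains and loses no neighbour. The nitro group is attached through its nitrogen, the isobutyl group through a methylene carbon. Each product is again an enol acetate, now through O1 on C6, which keeps its methyl group, and C8 with O7 has become an aldehyde.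

The barriers are given at B3LYP-D3(BJ)/def2-SVP, in the gas phase, all of them; either member's barrier starts from the reactant at its lowest located minimum; gaps of 1.0 kcal/mol or less are left uncalled; both kinds of energy are computed on one set of geometries, optimised at B3LYP-D3(BJ)/def2-SVP, with the harmonic frequencies from there; a zero-point-corrected energy holds the electronic energy and the zero-point energy of the harmonic vibrations. For the nitro member the barrier in electronic energy is 10.0 kcal/mol, for the isobutyl member it is 16.6 kcal/mol; the gap is 6.6 kcal/mol, and the lower barrier is the nitro member's. The nitro member comes to a barrier of 9.7 kcal/mol in the zero-point-corrected energy, the isobutyl member to one of 15.8 kcal/mol; between the two lies a gap of 6.1 kcal/mol, the nitro member being the lower. The nitro member's barrier moves by -0.3 kcal/mol from electronic energy to the zero-point-corrected energy, the isobutyl member's by -0.8 kcal/mol: the gap (the isobutyl member's barrier less the nitro member's) goes from +6.6 kcal/mol to +6.1 kcal/mol and so moves by 0.5 kcal/mol. With 311 pairs of 235 reactions of this class counted, a single barrier moves by a median of 0.6 kcal/mol, the gap of a pair by a median of 0.2 kcal/mol, signs left aside; eight of ten gaps stay within 0.3 kcal/mol; the order that is called in electronic energy, in 175 pairs, stands in the zero-point-corrected energy in 168, is turned round in none and is too close to call in 7; this pair is among those counted. When a further pair of the class is taken up, what the gap is in electronic energy serves as the estimate in the zero-point-corrected energy, and eight of ten stay within 0.3 kcal/mol of that; a barrier by itself moves by 0.6 kcal/mol in the median, at least twice as far as a gap (0.2 kcal/mol); how true the harmonic treatment is lies outside these numbers. For this pair the gap's move is 0.5 kcal/mol: beyond the 0.3 kcal/mol that covers eight cases of ten; the nitro member has the lower barrier in electronic energy and in the zero-point-corrected energy alike: the order holds.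

How often such an estimate holds was counted on some computed cases of the class; for further cases it may hold less often.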